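Note to self, groups at the reacting atoms in `N=[CH2:2].[H]/N=[CH:7]\[NH:4]C>>[H]/N=[CH:2]/[NH:4]C.N=[CH2:7]`: C2 carries two hydrogens, one of them H2, and a double bond to an imine nitrogen; C7 carries one hydrogen, a double bond to an imine nitrogen and a single bond to N4; N4 carries a hydrogen and a methyl group. The steps of one class all share one pattern of changing bonds between the same elements; in this step a carbon-hydrogen bond forms, a carbon-nitrogen bond forms, a carbon-hydrogen bond breaks and a carbon-nitrogen bond breaks; the members are steps that start from two molecules, taken from a public data set and computed anew. Membership goes by the changing bonds and by which of them share an atom, not by what else the molecules bear; the largest member has 9 non-hydrogen atoms. The left-hand molecule is methanimine, with C2 as its carbon. The right-hand molecule is a formamidine with its methyl group on N4, and C7 is the carbon between its two nitrogens. Between the two carbons, H2 and N4 trade places. C2-H2 breaks and N4-C7 breaks; C7-H2 forms and N4-C2 forms. At the saddle point C2, H2, C7 and N4 form a ring of four atoms. New in the product amidine is the N4-C2 bond: C2 now bears N4, its imine nitrogen and one hydrogen, and the imine hydrogen stands trans to N4 as drawn, where the reactant amidine has it cis. The other product is again methanimine, with C7 bearing the former H2 and its own hydrogen. Both barriers are electronic energies in the gas phase, counted from the separated molecules, on geometries from B3LYP-D3(BJ)/def2-SVP. Between M06-2X/def2-TZVP and ωB97M-V/def2-TZVP this step's barrier moves by +1.5 kcal/mol: from 72.0 kcal/mol to 73.5 kcal/mol. In its class, 60 steps computed alike, the same change comes to +1.0 kcal/mol in the median and to between -0.5 kcal/mol and +1.5 kcal/mol in eight of ten: this step lies at the upper edge of that span. The class's median move, +1.0 kcal/mol, is smaller than the allowance, so it is the allowance that counts; take the barrier at M06-2X/def2-TZVP of a next step computed alike and add the median of its class; the barrier at ωB97M-V/def2-TZVP should lie within 1.5 kcal/mol of that: the sum lay that near in eight of ten or more of the steps counted. Two distances for this step: 1.5 kcal/mol between its barriers at M06-2X/def2-TZVP and at ωB97M-V/def2-TZVP as they stand, 0.5 kcal/mol once the median is added (73.0 kcal/mol): the latter is within the allowance. This step is itself among the 60 steps counted.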